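`C[CH2:3][C:2](C)(N)[N:5]=[O:1]`

Let us start with the ring in which the bonds change: three atoms, C2, C3 and N5, and they make that ring at the saddle point. We draw the reactant, `C[CH2:3][C:2](C)(N)[N:5]=[O:1]`. C2 is the quaternary carbon; it carries a methyl group, an amino group, the ethyl group that begins at C3, and the nitroso nitrogen N5, which is double-bonded to O1. Now the product, `C[CH2:3]/[N+:5]([O-:1])=[C:2](\C)N`. The ethyl group has moved over by one atom. C2-C3 breaks and C3-N5 forms, so the methylene carbon C3 leaves C2 and ends up on its neighbour N5. In the drawing, C2-N5 rises to a double bond and N5-O1 drops to a single bond. N5 ends with a formal positive charge and O1 with a formal negative one. The methyl and amino groups stay on C2 throughout.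

That is what the drawings tell us. The saddle point and the minima on both sides of it come from optimisations at B3LYP-D3(BJ)/def2-SVP, and every other level we have is a single point on those same structures. Before any number goes on the board we fix the convention: energies are given in electronic energy at B3LYP-D3(BJ)/def2-SVP in the gas phase, unless something else is named, and a barrier is counted from the minimum at the reactant end of the path.

What do we want to know? How far does the barrier of this one shift move when we change the level? Which way does it go? And what does the dispersion term contribute on its own?

We take the dispersion term to begin with, and the calculation gives a plain answer: at B3LYP-D3(BJ)/def2-SVP, in electronic energy, the D3(BJ) dispersion term moves the barrier, counted from the minimum at the reactant end of the path, by 0.2 kcal/mol, which counts as about the same. Then we change to the next level on our list, and the calculation finds that, set against B3LYP-D3(BJ)/def2-SVP, M06-2X/def2-TZVP//B3LYP-D3(BJ)/def2-SVP raises the barrier, counted from the minimum at the reactant end of the path, by 4.7 kcal/mol, both in electronic energy in the gas phase. For the remaining level the calculation finds that, set against B3LYP-D3(BJ)/def2-SVP, ωB97M-V/def2-TZVP//B3LYP-D3(BJ)/def2-SVP raises the barrier, counted from the minimum at the reactant end of the path, by 5.8 kcal/mol, both in electronic energy in the gas phase.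

Now the reaction energies, in the same order of levels. At the geometry's own level the calculation gives a reaction energy of -14.1 kcal/mol in electronic energy between the minima at the two ends of the path at B3LYP-D3(BJ)/def2-SVP in the gas phase. With the dispersion term left out it gives a reaction energy of -15.4 kcal/mol in electronic energy between the minima at the two ends of the path at B3LYP/def2-SVP//B3LYP-D3(BJ)/def2-SVP in the gas phase. Next it gives a reaction energy of -12.0 kcal/mol in electronic energy between the minima at the two ends of the path at M06-2X/def2-TZVP//B3LYP-D3(BJ)/def2-SVP in the gas phase. The fourth value it gives is a reaction energy of -9.9 kcal/mol in electronic energy between the minima at the two ends of the path at ωB97M-V/def2-TZVP//B3LYP-D3(BJ)/def2-SVP in the gas phase.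

That leaves the barriers themselves, which we write in one row across the board, and the calculation finds that, keeping the structures of the saddle point and of the minima on both sides as B3LYP-D3(BJ)/def2-SVP gave them, the barrier in electronic energy above the minimum at the reactant end of the path in the gas phase is 29.5 kcal/mol at B3LYP-D3(BJ)/def2-SVP, 29.7 kcal/mol at B3LYP/def2-SVP, 34.2 kcal/mol at M06-2X/def2-TZVP and 35.2 kcal/mol at ωB97M-V/def2-TZVP.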